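`O=[C:3]1[CH2:5][C@:6](c2ccccc2)(c2ccccc2Cl)[O:8]1`

For the bonds C5-C3, C6-O8, C5-C6 and O8-C3, the labelled reaction is the starting point: `O=[C:3]1[CH2:5][C@:6](c2ccccc2)(c2ccccc2Cl)[O:8]1>>O=[C:3]=[O:8].Clc1ccccc1[C:6](c1ccccc1)=[CH2:5]`. As drawn, from left to right, this step is a loss of carbon dioxide from a beta-lactone ([2+2] cycloreversion to an alkene). The reactant is a cyclic ester with a four-membered ring of three carbons and one oxygen. C3 is its carbonyl carbon, which holds a doubly bonded oxygen outside the ring and has O8 and C5 as ring neighbours. C5 is a methylene carbon bonded to C3 and C6. C6 is bonded to O8 and carries two aryl substituents, a phenyl ring and an ortho-chlorophenyl ring; with four different substituents, C6 is a stereocentre, and the drawing fixes its configuration. The product side has two separate molecules. One is carbon dioxide, in which C3 is doubly bonded to O8 and to the carbonyl oxygen of the reactant. The other is an alkene with C5 as its terminal methylene carbon and C6 as the carbon bearing both aryl rings. C5-C3 breaks, and C6-O8 breaks. These two bonds lie on opposite sides of the ring, which divides its atoms into the pairs C3 with O8 and C5 with C6. O8-C3 rises to a double bond, and C5-C6 rises to a double bond. Both double bonds stand between atoms already bonded in the reactant. In the alkene, C6 has three neighbours, C5 and the two aryl rings, and the stereocentre of the reactant is gone. The geometries come from B3LYP-D3(BJ)/def2-SVP and stay the same at both levels; a reaction energy is the difference between the separate, relaxed molecules of the two sides; the energies are electronic, in the gas phase. At M06-2X/def2-TZVP this step's reaction energy is -11.9 kcal/mol; at ωB97M-V/def2-TZVP it is -9.8 kcal/mol; that is a shift of +2.1 kcal/mol. Over 172 counted steps of this class, shifts run from +1.2 kcal/mol to +2.3 kcal/mol in eight cases of ten, with a median of +1.9 kcal/mol; this step is among those counted and lies inside that span. For a further step in this class, the class's rule gives its reaction energy at ωB97M-V/def2-TZVP as the one at M06-2X/def2-TZVP plus 1.9 kcal/mol, allowing 0.7 kcal/mol, as far as that span reaches from the median; the margin is on the shift between the two levels alone, not on how accurate either level is. For this step the rule yields -11.9 kcal/mol plus 1.9 kcal/mol, that is -10.0 kcal/mol; at ωB97M-V/def2-TZVP the calculation gives -9.8 kcal/mol; 0.2 kcal/mol apart, inside the margin.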